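`C[N:5](C)[C:8][CH2:9]F`

The bond to make is H9-C8 and the bond to break is H9-C9 in `C[N:5](C)[C:8][CH2:9]F>>C[N:5](C)/[CH:8]=[CH:9]\F`. As drawn, from left to right, this step is a 1,2-shift of hydrogen in a singlet carbene.

The starting material is a neutral molecule with four carbons, one nitrogen and one fluorine. The carbene carbon is C8, drawn with two bonds: one to N5 and one to C9. C8 carries no hydrogen in this structure. N5 is the nitrogen of a dimethylamino group, so it bears two methyl groups as well as its bond to C8. C9 is a saturated carbon with four single bonds: to C8, to the fluorine, to H9 and to a second hydrogen that carries no label. H9 therefore starts on C9, and the atom that receives it, C8, is directly bonded to C9.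

Much of the molecule is drawn the same on both sides of the arrow. The two methyl groups stay on N5, the fluorine stays on C9, and the unnamed hydrogen stays on C9. N5-C8 is drawn as a single bond in both structures. Neither structure contains a ring, neither carries a formal charge, and one molecule gives one molecule with the same atoms.

The product is a fluorinated enamine. Its new features are the bond from C8 to H9 and the double bond between C9 and C8, as C9-C8 rises to a double bond. C8 now bears N5, the former H9 and C9, while C9 bears the fluorine and one hydrogen. The drawing places N5 and the fluorine on the same side of that double bond.

Electronic energies in the gas phase, barriers from the reactant at its lowest located minimum; both levels on geometries from B3LYP-D3(BJ)/def2-SVP. The barrier of this step: 26.2 kcal/mol at B3LYP-D3(BJ)/def2-SVP; 28.4 kcal/mol at ωB97M-V/def2-TZVP; the move, +2.2 kcal/mol. In its class, 117 steps computed alike, the same change comes to +0.8 kcal/mol in the median and to between -0.7 kcal/mol and +2.2 kcal/mol in eight of ten: this step lies at the upper edge of that span. The barrier at B3LYP-D3(BJ)/def2-SVP with the class's median added came within 1.5 kcal/mol of the barrier at ωB97M-V/def2-TZVP in eight of ten or more of these steps: allow for as much on a next step of the class. For this step too the sum came within the allowance: 27.0 kcal/mol, 1.4 kcal/mol from its barrier at ωB97M-V/def2-TZVP; with nothing added the two barriers lie 2.2 kcal/mol apart; this step is itself among the 117 steps counted.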